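A forecaster working blind had before it the structures of one step, the bonds that change, the level and the medium; no number of the calculation reached it. The step as drawn is `O=[N+]([O-])/[CH:5]=[CH:1]/[CH:3]=[CH2:2].c1cc(C[CH:9]=[O:4])ccn1>>O=[N+]([O-])[C@H:5]1[CH:1]=[CH:3][CH2:2][C@H:9](Cc2ccncc2)[O:4]1`. As drawn, from left to right, this step is a hetero-Diels-Alder reaction of a diene with a heterodienophile. Partner A is `[CH2:2]=[CH:3]/[CH:1]=[CH:5]/[N+](=O)[O-]`, which bears C1, C2, C3 and C5, and partner B is `[O:4]=[CH:9]Cc1ccncc1`, which bears O4 and C9. Two bonds form, C2-C9 and C5-O4, and the product holds a ring of six atoms: O4, C5, C1, C3, C2 and C9. C5 carries the nitro group at one end of the diene, C2 is the methylene end at the other, and C9 and O4 are the carbon and oxygen of the aldehyde. C3-C1 rises to a double bond, while C2-C3, C1-C5 and C9-O4 each drops to a single bond.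

The forecaster reasoned that the nitro group on C5 would draw electron density out of the diene and that the aldehyde would be only a weak nucleophile through its oxygen. It judged that the match would be moderate and that the barrier should pay for it. The forecaster mistook C5 for the most electrophilic site, though the nitro group makes C1 and C2 the electrophilic carbons of the diene, and it took O4 as the nucleophilic end of the carbonyl. It reasoned that the carbon-oxygen bond should therefore be the shorter of the two at the transition state. The forecaster expected the bond between the carbonyl carbon and the terminus C2, which by the same mistake it took to be unactivated, to stay long. The forecaster concluded that such a pair of bonds would go with a central transition state.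

In what follows, unless the sentence names something else, read every energy as electronic energy at ωB97M-V/def2-TZVP on geometries from B3LYP-D3(BJ)/def2-SVP in the gas phase and every barrier as measured from the separated molecules. A first estimate of the climb is a barrier of 20.3 kcal/mol at B3LYP-D3(BJ)/def2-SVP in the gas phase, in electronic energy, above the separated molecules. The reference figure is a barrier of 26.1 kcal/mol at ωB97M-V/def2-TZVP//B3LYP-D3(BJ)/def2-SVP in the gas phase, in electronic energy, above the separated molecules. The blind forecast of 25.0 kcal/mol for the barrier in electronic energy above the separated molecules at ωB97M-V/def2-TZVP//B3LYP-D3(BJ)/def2-SVP in the gas phase was 1.1 kcal/mol too low, which counts as a hit. On the cost of reshaping the partners, the electronic distortion energy of partner A at B3LYP-D3(BJ)/def2-SVP in the gas phase, 27.8 kcal/mol, is larger than that of partner B, 16.0 kcal/mol. The same geometry has an electronic interaction energy of -23.6 kcal/mol between the two distorted partners at the transition state at B3LYP-D3(BJ)/def2-SVP in the gas phase. Of the two frontier gaps, the gap from the HOMO of partner A to the LUMO of partner B at B3LYP-D3(BJ)/def2-SVP, 6.5 eV, is larger than the gap from the HOMO of partner B to the LUMO of partner A at B3LYP-D3(BJ)/def2-SVP, 4.0 eV.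

The path has a single stage, and the saddle point carries a single imaginary frequency of 593i cm-1. The transition state is exo, and its reacting atoms form a ring of six atoms. The optimised structure has C2-C9 at 2.02 Å at the transition state. The forecast of 2.40 Å for C2-C9 was 0.38 Å too long. The other forming bond stands with C5-O4 at 2.00 Å. The forecast of 1.95 Å for C5-O4 was 0.05 Å too short, which counts as a hit. For scale, the calculation places C2-C9 at 1.53 Å at the product end of the path and C5-O4 at 1.37 Å.

The bond orders are of Wiberg's kind, in the IAO basis and the charges are IAO charges, at B3LYP-D3(BJ)/def2-SVP. The two new bonds show a bond order of 0.49 for C2-C9 at the transition state and a bond order of 0.37 for C5-O4. The old framework of the diene shows a bond order of 1.40 for C2-C3, a bond order of 1.43 for C3-C1 and a bond order of 1.42 for C1-C5, and the carbonyl shows a bond order of 1.41 for C9-O4. Partner A has given up 0.16 e of charge at the transition state, and partner B has taken up 0.16 e of charge at the transition state. C2-C9 has made 49% of its change in bond order at the transition state, and C5-O4 has made 35% of its change in bond order. The two forming bonds have made 42% of their change in bond order on average, and the computed structure has a synchronicity of 0.83 at the transition state. On the look of the transition state as a whole, the blind forecast that the transition state would be central holds: the saddle point is central.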